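Question: for the rearrangement `CC(C)C/[CH:1]=[CH:5]/[O:6][CH2:7]/[CH:8]=[CH:2]/C>>CC(C)C[C@H:1]([C@H:2](C)[CH:8]=[CH2:7])[CH:5]=[O:6]` through its boat-shaped transition state, how do the bonds change along the path, where does the transition state lie, and how high is the barrier?

Start with the groups on the reacting atoms in `CC(C)C/[CH:1]=[CH:5]/[O:6][CH2:7]/[CH:8]=[CH:2]/C`. C1 carries an isobutyl group and is doubly bonded to C5. C5 is bonded to the ether oxygen O6, and O6 is bonded to the methylene carbon C7. C7 is joined to C8, which is doubly bonded to C2, and C2 carries a methyl group. The six atoms C1, C5, O6, C7, C8 and C2 make up the ring of reacting atoms. One bond forms, C1-C2, and one bond breaks, O6-C7. In the drawn product `CC(C)C[C@H:1]([C@H:2](C)[CH:8]=[CH2:7])[CH:5]=[O:6]` C5-O6 rises to a double bond, so an aldehyde appears. C7-C8 rises to a double bond as well. C1-C5 drops to a single bond, and C8-C2 drops to a single bond.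

What would one expect from the structures alone? The forecaster reasoned that a boat should cost more than a chair, since the overlap in the ring of six was thought to be poorer there. The forecaster argued that the groups on C1 and C2 would press on each other in the boat, so it expected a correspondingly raised barrier. The forecaster judged the carbon-oxygen bond to be the weaker partner, and it reasoned, mistakenly, that the lone pairs on oxygen would support positive character growing on C7 (O6 is the atom leaving C7, and such support would come from the C8-C2 double bond). It expected the alkyl groups at the termini to delay the carbon-carbon bond. The breaking of O6-C7 should therefore run ahead of the closing of C1-C2. The forecaster assumed a gain in energy from making a carbonyl group, and it concluded that the transition state would be central. The forecaster pictured one passage over one saddle point, with no intermediate expected.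

Now to the calculation. On conventions, the level is B3LYP-D3(BJ)/def2-SVP in the gas phase and the energies are given in electronic energy, unless something else is named; a barrier is counted from the minimum at the reactant end of the path; the bond orders are of Wiberg's kind, in the IAO basis. The place to look is the pair C1-C2 and O6-C7 near the top of the path: at 51% of the stretch of the path in which the bonds change the electronic energy at B3LYP-D3(BJ)/def2-SVP in the gas phase is 28.8 kcal/mol above the minimum at the reactant end of the path, with C1-C2 at 2.38 Å (bond order 0.38), O6-C7 at 2.18 Å (0.21). Where does the saddle point itself stand? The transition state comes at 41% of the stretch of the path in which the bonds change. The next thing to look at is the same pair of bonds near the product end, where at 97% of the stretch of the path in which the bonds change the electronic energy at B3LYP-D3(BJ)/def2-SVP in the gas phase is 9.1 kcal/mol above the minimum at the reactant end of the path, with C1-C2 at 1.78 Å (bond order 0.85), O6-C7 at 2.57 Å (0.02).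

Do the two bonds change at one pace? O6-C7 is half changed at 31% of the stretch of the path in which the bonds change, while C1-C2 is half changed at 58% of that stretch. The blind forecast that O6-C7 would change before C1-C2 along the path holds: along the path C1-C2 lags behind O6-C7. On the place of the saddle point, the forecast that the transition state would be central holds: judged by how far the bond changes have come, the transition state is central. As to the form of the path, the forecast that the path would run in one stage holds: the path has a single stage.

There remains the height. The path's own top corresponds to a barrier of 29.6 kcal/mol in electronic energy above the minimum at the reactant end of the path at B3LYP-D3(BJ)/def2-SVP in the gas phase. A single-point energy on the same geometries yields a barrier of 36.4 kcal/mol in electronic energy above the minimum at the reactant end of the path at ωB97M-V/def2-TZVP//B3LYP-D3(BJ)/def2-SVP in the gas phase. Regarding the number: the blind forecast of 32.0 kcal/mol for the barrier in electronic energy above the minimum at the reactant end of the path at B3LYP-D3(BJ)/def2-SVP in the gas phase came out 2.4 kcal/mol too high.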